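The groups on and next to the reacting atoms can be read off the step as drawn: `CCS[C@H]1C[C@@H:5]2[N:7]=[N:8][C@@:6]1(C)[N:1]=[N:3]2>>CCS[C@H]1C[CH:5]=[N:7][N:8]=[C:6]1C.[N:3]#[N:1]`.

The step drawn here, read from left to right, is a retro-Diels-Alder loss of dinitrogen from the bicyclic adduct of an azine and an alkene.

What sits on the two bridgehead carbons? C6 bears a methyl group, and one of its ring neighbours is the carbon that carries the ethylthio group. C5 bears one hydrogen, and its carbon neighbour is a ring methylene. The ethylthio group stands on no reacting atom; its carbon is bonded to C6 and to that methylene.

How is the bicycle put together? Three bridges of two atoms each join C5 to C6. In the first, N7 stands on C5 and N8 on C6, with a double bond between the two nitrogens. In the second, N3 stands on C5 and N1 on C6, again with a double bond between the two nitrogens. The third is the saturated pair of carbons, the methylene and the carbon with the ethylthio group. Any two bridges make up a six-membered ring.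

Which bonds change? Two bonds break, C6-N1 and N3-C5, and they tie one whole bridge to the bridgeheads. N1-N3 rises to a triple bond, and that bridge is lost as dinitrogen. In the bridge that remains, N7-N8 drops to a single bond, and C5-N7 and C6-N8 each rise to a double bond. No two atoms that were unbonded in the reactant become bonded.

What is new in the product? `CCS[C@H]1C[CH:5]=[N:7][N:8]=[C:6]1C` is a monocycle with a six-membered ring, in which C5 now bears its hydrogen and C6 its methyl group on a carbon-nitrogen double bond. The carbon with the ethylthio group keeps its drawn configuration and is the one stereocentre left.

B3LYP-D3(BJ)/def2-SVP for energies, geometries and harmonic frequencies alike, an ideal gas at 298.15 K and 1 atm; in this class one molecule passes through the saddle point, and barriers count from the reactant at its lowest located minimum. Added here are the changes in zero-point energy and thermal enthalpy and the entropy term, which is minus the temperature times the change in entropy. A correction of -2.8 kcal/mol leads from 10.9 kcal/mol in electronic energy to 8.1 kcal/mol in free energy. One molecule keeps its translation and nearly all its rotation: the entropy term alone comes to -1.1 kcal/mol. 214 reactions counted for the class: a median correction of -2.2 kcal/mol, four in five between -2.4 kcal/mol and -1.9 kcal/mol; here it lies under that range. Taking 2.2 kcal/mol off the electronic barrier of each of these reactions gave the one in free energy to within 0.3 kcal/mol in at least four cases in five: the margin to keep. What the median correction gives here, 8.7 kcal/mol, misses the computed 8.1 kcal/mol by 0.6 kcal/mol: outside the margin.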